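Drawn from left to right, the step reads `C/[CH:7]=[N+:1](/C)[O-:9].CC(=O)N=[C:5]=[S:3]>>CC(=O)/N=[C:5]1\[O:9][N:1](C)[C@H:7](C)[S:3]1`. In the left-hand partner, C7 carries a methyl group and a hydrogen and is double-bonded to N1. N1 carries another methyl group and O9, with the formal positive charge on N1 and the formal negative charge on O9. In the right-hand partner, C5 sits between S3 and a nitrogen, double-bonded to each, and that nitrogen carries the acetyl group. C7 and O9 are the two ends of the three-atom unit C7, N1, O9, while C5 and S3 are the two atoms of the carbon-sulfur double bond. Two bonds form, C7-S3 and O9-C5. C7-N1 drops to a single bond, and S3-C5 drops to a single bond. The right-hand side of the drawing carries no formal charges. Its product has a ring of five atoms, O9, N1, C7, S3 and C5. C7 is a stereocentre there, bearing its methyl group and hydrogen, and the nitrogen with the acetyl group stays double-bonded to C5 outside the ring.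

As drawn, from left to right, this step is a 1,3-dipolar cycloaddition of a nitrone to an isothiocyanate. This way round at the carbon-sulfur double bond is one of several ways in which these two partners could add: at either double bond of the isothiocyanate group, and either way round at each; calculation alone does not settle which way such partners take in an experiment.

For the step as drawn, three matters stay open along the path: where the transition state stands, how high it is, and in what order C7-S3 and O9-C5 change. In what comes next, unless the sentence names something else, read every energy as electronic energy at B3LYP-D3(BJ)/def2-SVP in the gas phase and every barrier as measured from the complex of the two partners, and the bond orders are of Wiberg's kind, in the IAO basis. The distances to watch are C7-S3 and O9-C5. 4% of the way along the stretch of the path in which the bonds change, the electronic energy at B3LYP-D3(BJ)/def2-SVP in the gas phase lies 6.8 kcal/mol above the complex of the two partners; C7-S3 measures 3.07 Å (bond order 0.03), O9-C5 measures 2.36 Å (0.09).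

Where does the transition state lie? The transition state is reached at 46% of the stretch of the path in which the bonds change. How far have the bond changes come there? Judged by how far the bond changes have come at the transition state, 40% on average (under 40% early, over 60% late), the transition state is central; the per cent of the stretch says where it lies on the way, which is another measure. How high is the transition state? The calculation gives a barrier that comes to 15.6 kcal/mol above the complex of the two partners, in electronic energy at B3LYP-D3(BJ)/def2-SVP in the gas phase. Alongside it stands a barrier that comes to 14.9 kcal/mol above the complex of the two partners, in electronic energy at ωB97M-V/def2-TZVP//B3LYP-D3(BJ)/def2-SVP in the gas phase.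

Do C7-S3 and O9-C5 change together or one after the other? Along the path C7-S3 lags behind O9-C5. In figures along the stretch, O9-C5 has made half of its change by 42% of the stretch of the path in which the bonds change, and C7-S3 has made half of its change by 65% of that stretch.

Attention returns to the distances C7-S3 and O9-C5. 98% of the way along the stretch of the path in which the bonds change, the electronic energy at B3LYP-D3(BJ)/def2-SVP in the gas phase lies 0.1 kcal/mol below the complex of the two partners; C7-S3 measures 2.03 Å (bond order 0.84), O9-C5 measures 1.39 Å (0.99). From the point at 98% of that stretch the energy has 4.1 kcal/mol yet to fall to the minimum at the product end of the path. The step comes out with a reaction energy that comes to -4.2 kcal/mol between the minima at the two ends of the path, in electronic energy at B3LYP-D3(BJ)/def2-SVP in the gas phase. For steps of this kind the more reliable ωB97M-V/def2-TZVP puts the reaction energy about 8 kcal/mol lower than B3LYP-D3(BJ)/def2-SVP does, which would make it about -12 kcal/mol for this step.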